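Student: In `C[C:9]#[N+:4][CH2-:7].C/[N:6]=[CH:8]/CCC#N>>C[C:9]1=[N:4][CH2:7][N:6](C)[C@H:8]1CCC#N`, which bonds have to be made and which broken?

Tutor: Two bonds have to be made, C9-C8 and C7-N6, and C8-N6 drops to a single bond. As drawn, from left to right, this step is a 1,3-dipolar cycloaddition of a nitrile ylide to an imine. The left side holds two separate molecules. The reacting part of the nitrile ylide is a row of three atoms, C9, N4 and C7, with a triple bond joining C9 to N4. N4 bears a formal positive charge, and C7, a methylene end, bears a formal negative charge. At the other end of the row, C9 carries a methyl group. In the imine, the double bond joins C8 to N6. N6 carries a methyl group. C8 carries one hydrogen and a chain of two methylene groups that ends in a cyano group. The right side holds one neutral molecule, built around a five-membered ring of three carbons and two nitrogens. The triple bond at C9 is a double bond on this side, and both formal charges are gone. C7 is now the methylene link between N4 and N6, and N6 is an amine nitrogen. C8 is a stereocentre in the product, drawn as one of its two mirror forms. Throughout this class two molecules become one; the two reaction energies told here are taken between the separate, relaxed molecules of the two sides, as the product side's energy less the reactant side's; geometries, harmonic frequencies and energies are all computed at B3LYP-D3(BJ)/def2-SVP in the gas phase. This step's reaction energy is -63.2 kcal/mol in electronic energy and -57.4 kcal/mol with zero-point energy: a correction of +5.8 kcal/mol. Every vibration keeps some energy even at absolute zero, its zero-point energy; two molecules end as one, so free motion has turned into further vibrations, and the product side holds more zero-point energy. Leaving the class aside and counting all 22,029 computed steps in which two molecules become one, none larger than 28 non-hydrogen atoms, the middle one of the corrections is +4.5 kcal/mol; four in five stay between +3.4 kcal/mol and +5.6 kcal/mol; a step of an unknown class can go by this: add 4.5 kcal/mol to its electronic reaction energy, give or take 1.1 kcal/mol. That count is mostly of cycloadditions, though, and a whole class of any kind can lie outside its margin. +5.9 kcal/mol is the median correction of 45 counted steps of this one class; four in five of them lie from +5.7 kcal/mol to +6.5 kcal/mol; this step lies inside that range. On a further step of the class the estimate of the reaction energy with zero-point energy is its electronic reaction energy plus 5.9 kcal/mol, give or take 0.6 kcal/mol (how far that range reaches from its median); both margins are on the correction between the two kinds of energy, neither on the level's own error. On this step, by the count of molecules alone, -63.2 kcal/mol plus 4.5 kcal/mol gives -58.7 kcal/mol, 1.3 kcal/mol from the computed -57.4 kcal/mol: outside the count's margin of 1.1 kcal/mol. The class's rule on this step: -63.2 kcal/mol plus 5.9 kcal/mol gives -57.3 kcal/mol, 0.1 kcal/mol from the computed -57.4 kcal/mol, inside the class's margin of 0.6 kcal/mol; on this step the class's rule is the closer of the two.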